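The ring of `CC(=O)N(C)[C:8]1=[CH:1][C@@H:4](C)[S:5](=O)(=O)[CH2:3]1` has five members: S5 carries two oxygens and is bonded to C3 and C4. C3 is a methylene carbon, C4 bears a methyl group and a hydrogen, and C1 bears a hydrogen and is double-bonded to C8. C8 carries the nitrogen of an amide, which holds a methyl and an acetyl group. The reaction as drawn is `CC(=O)N(C)[C:8]1=[CH:1][C@@H:4](C)[S:5](=O)(=O)[CH2:3]1>>CC(=O)N(C)[C:8](/[CH:1]=[CH:4]/C)=[CH2:3].O=[S:5]=O`. The step drawn here, read from left to right, is a cheletropic loss of sulfur dioxide from a 3-sulfolene to a diene. C4-S5 and C3-S5 break, and S5 leaves with both oxygens. C4-C1 rises to a double bond, C8-C3 rises to a double bond, and C1-C8 drops to a single bond.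

The forecaster reasoned that both carbon-sulfur bonds would be partly broken at the saddle point while the new pi bonds would be only partly formed. It reasoned that this would make the loss thermally demanding. The methyl group on C4 should help a radical-like character developing at that terminus and lower the barrier slightly. The forecaster expected the amide nitrogen on C8 to lend a little extra stabilization to the emerging diene and to the transition state. The forecaster concluded that these two substituents would change the barrier only modestly. The forecaster reasoned that the reaction would cost electronic energy, since two sigma bonds to sulfur would go in exchange for a new pi bond and a free sulfur dioxide molecule. The forecaster expected the amide-conjugated diene of the product to lessen that cost.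

How high the climb lies needs a stated convention. Unless something else is named, an energy here is an electronic energy at ωB97M-V/def2-TZVP on geometries from B3LYP-D3(BJ)/def2-SVP in the gas phase, and a barrier is counted from the reactant at its lowest located minimum. The saddle point stands at a barrier of 32.6 kcal/mol in electronic energy above the reactant at its lowest located minimum at ωB97M-V/def2-TZVP//B3LYP-D3(BJ)/def2-SVP in the gas phase. The blind forecast of 33.0 kcal/mol for the barrier in electronic energy above the reactant at its lowest located minimum at ωB97M-V/def2-TZVP//B3LYP-D3(BJ)/def2-SVP in the gas phase came out 0.4 kcal/mol too high, which counts as a hit. A second zero for the count gives a barrier of 32.6 kcal/mol in electronic energy above the minimum at the reactant end of the path at ωB97M-V/def2-TZVP//B3LYP-D3(BJ)/def2-SVP in the gas phase.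

Next comes the level of theory. Keeping the structures of the saddle point and of the minima on both sides as B3LYP-D3(BJ)/def2-SVP gave them, the barrier in electronic energy above the reactant at its lowest located minimum in the gas phase is 19.2 kcal/mol at B3LYP-D3(BJ)/def2-SVP, 21.4 kcal/mol at B3LYP-D3(BJ)/6-31G(d), 23.2 kcal/mol at B3LYP-D3(BJ)/def2-TZVP and 32.6 kcal/mol at ωB97M-V/def2-TZVP. Set against the geometry's own level, going from B3LYP-D3(BJ)/def2-SVP to B3LYP-D3(BJ)/6-31G(d)//B3LYP-D3(BJ)/def2-SVP, in electronic energy in the gas phase, raises the barrier, counted from the reactant at its lowest located minimum, by 2.1 kcal/mol. In the same comparison, going from B3LYP-D3(BJ)/def2-SVP to B3LYP-D3(BJ)/def2-TZVP//B3LYP-D3(BJ)/def2-SVP, in electronic energy in the gas phase, raises the barrier, counted from the reactant at its lowest located minimum, by 4.0 kcal/mol.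

The step closes with a 16.1 kcal/mol reaction energy in electronic energy between the minima at the two ends of the path at ωB97M-V/def2-TZVP//B3LYP-D3(BJ)/def2-SVP in the gas phase. The calculation also has a 2.2 kcal/mol reaction energy in electronic energy between the minima at the two ends of the path at B3LYP-D3(BJ)/def2-SVP in the gas phase. The products come with a 17.0 kcal/mol reaction energy in electronic energy between the separate, relaxed molecules of the two sides at ωB97M-V/def2-TZVP//B3LYP-D3(BJ)/def2-SVP in the gas phase. The blind forecast of 13.0 kcal/mol for the reaction energy in electronic energy between the separate, relaxed molecules of the two sides at ωB97M-V/def2-TZVP//B3LYP-D3(BJ)/def2-SVP in the gas phase came out 4.0 kcal/mol too low.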